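`C#[C:5][CH2:4][OH:7].C=C(C)[C:1](O)=[O:2]`

Two bonds have to be made, C5-C1 and O2-H7, and two have to be broken, C4-C5 and O7-H7. In the same step C4-O7 rises to a double bond and C1-O2 drops to a single bond. Read off the drawings, `C#[C:5][CH2:4][OH:7]` hands its carbon C5, with the triple bond on it, over to C1 of `C=C(C)[C:1](=[O:2])O`, and its hydrogen H7 over to O2. What remains of `C#[C:5][CH2:4][OH:7]` is `[CH2:4]=[O:7]`, and the other product is `C#[C:5][C:1](O)([OH:2])C(=C)C`, with two hydroxyl groups on C1. At the saddle point the reacting atoms C1, O2, H7, O7, C4 and C5 form a ring of six atoms.

Before any energy is trusted, a sceptic asks what it belongs to. Which structures? The saddle point and the minima on both sides were optimised at B3LYP-D3(BJ)/def2-SVP in gas phase. Every other level here is a single point on those same structures. Two things stay open. How far does the barrier differ when the level is exchanged? And how high is it at each level? Unless something else is named, an energy here is an electronic energy at B3LYP-D3(BJ)/def2-SVP in the gas phase, and a barrier is counted from the separated molecules.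

Take the exchanges one at a time. With the basis set kept, set against B3LYP-D3(BJ)/def2-SVP, B3LYP/def2-SVP//B3LYP-D3(BJ)/def2-SVP raises the barrier, counted from the separated molecules, by 6.9 kcal/mol, both in electronic energy in the gas phase. Now exchange functional and basis set at once, and set against B3LYP-D3(BJ)/def2-SVP, M06-2X/def2-TZVP//B3LYP-D3(BJ)/def2-SVP raises the barrier, counted from the separated molecules, by 9.6 kcal/mol, both in electronic energy in the gas phase. One level remains, with that same basis set and another functional, and set against B3LYP-D3(BJ)/def2-SVP, ωB97M-V/def2-TZVP//B3LYP-D3(BJ)/def2-SVP raises the barrier, counted from the separated molecules, by 9.6 kcal/mol, both in electronic energy in the gas phase.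

A shift alone leaves the height unsaid, and a careful reader wants the heights too. How high, then, is the saddle point at each level? Keeping the structures of the saddle point and of the minima on both sides as B3LYP-D3(BJ)/def2-SVP gave them, the barrier in electronic energy above the separated molecules in the gas phase is 46.5 kcal/mol at B3LYP-D3(BJ)/def2-SVP, 53.4 kcal/mol at B3LYP/def2-SVP, 56.1 kcal/mol at M06-2X/def2-TZVP and 56.1 kcal/mol at ωB97M-V/def2-TZVP.

A barrier is one question; the two sides of the reaction are another. How far apart do the relaxed molecules of the two sides lie at these levels? In the calculation there is a reaction energy of 26.8 kcal/mol in electronic energy between the separate, relaxed molecules of the two sides at B3LYP-D3(BJ)/def2-SVP in the gas phase. Beside that stands a reaction energy of 29.0 kcal/mol in electronic energy between the separate, relaxed molecules of the two sides at B3LYP/def2-SVP//B3LYP-D3(BJ)/def2-SVP in the gas phase. The two remaining levels give a reaction energy of 26.5 kcal/mol in electronic energy between the separate, relaxed molecules of the two sides at M06-2X/def2-TZVP//B3LYP-D3(BJ)/def2-SVP in the gas phase and a reaction energy of 25.8 kcal/mol in electronic energy between the separate, relaxed molecules of the two sides at ωB97M-V/def2-TZVP//B3LYP-D3(BJ)/def2-SVP in the gas phase.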